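`N#CC[C:8]#[N+:4][S-:5].CO/[CH:6]=[CH:9]/C=O>>CO[C@@H:6]1[S:5][N:4]=[C:8](CC#N)[C@H:9]1C=O`

`N#CC[C:8]#[N+:4][S-:5].CC/[CH:6]=[CH:9]/C=O>>CC[C@@H:6]1[S:5][N:4]=[C:8](CC#N)[C@H:9]1C=O`

Taken from left to right as drawn, the one reaction is a 1,3-dipolar cycloaddition of a nitrile sulfide to an alkene and so is the other.

The methoxy member and the ethyl member start from the same nitrile sulfide, a chain in which C8 carries a cyanomethyl group and is triply bonded to N4, with N4 positively charged and bonded to S5, which carries the negative charge. The partner on the left-hand side is, in both, an alkene with a double bond C9-C6 and an aldehyde group on C9. On the right-hand side of each reaction stands a single molecule with a five-membered ring of C6, S5, N4, C8 and C9. Two bonds are new there: C8-C9 and S5-C6. No bond is gone outright: C9-C6 drops to a single bond, and C8-N4, triple on the left, is drawn double on the right. N4 and S5 carry no formal charge on the right-hand side. The one group that is changed sits on C6: the methoxy member has a methoxy group there, attached through its oxygen, and the ethyl member an ethyl group, attached through its methylene end. On both sides of each reaction that group stands directly on C6, an atom whose bonds change.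

What is compared throughout is the electronic reaction energy in the gas phase; right-hand side less left-hand side, taken between the separate, relaxed molecules of the two sides: that is either member's reaction energy; the four numbers rest on the structures optimised at B3LYP-D3(BJ)/def2-SVP; lower means further towards the negative; at 1.0 kcal/mol or less apart, two reaction energies are too close to call.

Taken at B3LYP-D3(BJ)/def2-SVP, the reaction energy is -40.5 kcal/mol in the methoxy member's case and -47.3 kcal/mol in the ethyl member's: a difference of 6.8 kcal/mol, and the ethyl member lies lower.

For the reaction energy at ωB97M-V/def2-TZVP the calculation returns -49.6 kcal/mol for the methoxy member and -55.2 kcal/mol for the ethyl member; the ethyl member's reaction energy is the lower of the two, by 5.6 kcal/mol.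

The ethyl member's reaction energy less the methoxy member's equals the energy of an exchange on paper, in which the ethyl member's reaction runs forwards and the methoxy member's backwards.

On going from B3LYP-D3(BJ)/def2-SVP to ωB97M-V/def2-TZVP the reaction energy of the methoxy member shifts by -9.1 kcal/mol, the one of the ethyl member by -7.9 kcal/mol; the difference was -6.8 kcal/mol and becomes -5.6 kcal/mol: a change of 1.2 kcal/mol.

For 1,131 pairs from 621 reactions of the class, 0.5 kcal/mol is the median size of a difference's change, 7.4 kcal/mol that of a reaction energy's shift; in eight pairs out of ten the change is 1.1 kcal/mol or less; for the 879 pairs that can be ranked at B3LYP-D3(BJ)/def2-SVP, the ranking at ωB97M-V/def2-TZVP is the same in 798, reversed in none and too close to call in 81; this pair was itself counted.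

In the case of one more pair from this class, the difference at ωB97M-V/def2-TZVP can be put equal to the one at B3LYP-D3(BJ)/def2-SVP, a rule that is off by 1.1 kcal/mol or less eight times out of ten; in 798 of the 879 ranked pairs the lower member stays the same; single reaction energies are shifted at least twice as much, 7.4 kcal/mol against 0.5 kcal/mol in the median; what is measured is the change of level, not the error of either level.

Held against that rule, this pair's difference changes by 1.2 kcal/mol, outside the rule's 1.1 kcal/mol; the ethyl member stays the lower member, at B3LYP-D3(BJ)/def2-SVP and at ωB97M-V/def2-TZVP.

How often such an estimate holds was counted on some computed cases of the class; for further cases it may hold less often.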